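Consider the step `[H]/N=[C:7](/C[NH:6][C:9]#N)[N:1](C)C>>[H]/N=[C:7]1/C[NH:6]1.C[N:1](C)[C:9]#N`. How high is the barrier above the reactant, and how long are the four changing bonds at the transition state? The saddle point and the energies are the RGD1 data set's: electronic energies at B3LYP-D3/TZVP in the gas phase, each side as the set optimised it, each molecule on its own. The set assigned the saddle point to this reaction with a trained classifier and reports no path followed from it at a DFT level. Bond orders (Wiberg, IAO basis) and IAO charges are ours, at B3LYP-D3(BJ)/def2-SVP on the set's geometries.

Which bonds change? In the reactant `[H]/N=[C:7](/C[NH:6][C:9]#N)[N:1](C)C`, N1 carries two methyl groups and is bonded to C7. N6 is bonded to the cyano carbon C9 and to the methylene carbon next to C7. In the products, N1-C9 forms and N6-C7 forms, while N6-C9 breaks and N1-C7 breaks. The products are `[H]/N=C1/CN1`, with a ring of three atoms as drawn, and `CN(C)C#N`.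

What kind of transition state is this? The reacting atoms N1, C7, N6 and C9 form a ring of four atoms.

What would one expect from the structures alone? The forecaster reasoned that N1 and N6 each share a lone pair with a neighbouring multiple bond and that both stabilisations would have to be given up. It reasoned that poor overlap in the four-centre exchange and the closing of a small ring should make the barrier very high. The forecaster thought N6 a weak nucleophile and C7 a weak electrophile, so that neither should help. N1-C7 was expected to be strongly stretched, since N1 would have to turn its lone pair from C7 to C9. The forecaster argued that C9 could stay partly bonded to both nitrogens, so that N6-C9 should be lengthened less drastically.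

How high is the climb? The calculation gives a barrier of 96.7 kcal/mol above the reactant. The blind forecast of 86.0 kcal/mol for the barrier was 10.7 kcal/mol too low. The two sides differ by a reaction energy that comes to 47.3 kcal/mol. For the way back there is a 49.4 kcal/mol reverse barrier above the separate products.

How long are the bonds in the four-atom ring? The optimised saddle point has 1.50 Å for N1-C9 and 1.65 Å for N6-C7 and 1.62 Å for N6-C9 and 1.98 Å for N1-C7 at the transition state. On the cyano transfer: the forecast of 1.75 Å for N6-C9 was 0.13 Å too long, which counts as a hit. For the amidine bond, the forecast of 2.10 Å for N1-C7 was 0.12 Å too long, which counts as a hit.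

How far has each bond come? On average the four forming and breaking bonds stand at 60% of their change in bond order, and the saddle point is late.

Answer: a barrier of 96.7 kcal/mol above the reactant at B3LYP-D3/TZVP; N1-C9 at 1.50 Å and N6-C7 at 1.65 Å and N6-C9 at 1.62 Å and N1-C7 at 1.98 Å at the transition state.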